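`CC(C)[C:2]#[N+:5][O-:3].C[C:9]#[C:6]C=O`

What sits where? C2 carries an isopropyl group and is bonded to N5, and N5 carries O3. In the other molecule C9 carries a methyl group, and C6 carries the formyl group. I write the step down: `CC(C)[C:2]#[N+:5][O-:3].C[C:9]#[C:6]C=O>>CC(C)[c:2]1[n:5][o:3][c:9](C)[c:6]1C=O`. The step drawn here, read from left to right, is a 1,3-dipolar cycloaddition of a nitrile oxide to an alkyne. I pair the ends. C2-C6 forms, and O3-C9 forms. That makes two new bonds, and C2, N5, O3, C9 and C6 close a ring of five atoms. So the isopropyl group and the formyl group land on neighbouring ring atoms, and the methyl group lands beside O3.

What would one expect from the structures alone? The forecaster reasoned that the formyl group would polarise the alkyne and leave C9 as the electrophilic end. The forecaster thought that O3 should suit C9 on that count. The forecaster expected a fast addition to this activated alkyne. The isopropyl group beside the formyl group and the internal alkyne should each raise the barrier somewhat. For the whole step the forecaster reasoned that a triple bond and the cumulated bonds of the dipole would give way to two strong sigma bonds and an aromatic ring. It expected the step to run downhill on that account.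

How high is the climb? Here the level is ωB97M-V/def2-TZVP//B3LYP-D3(BJ)/def2-SVP in the gas phase, energies are told in electronic energy and a barrier is measured from the separated molecules, save where something else is named. The climb comes out as a 10.3 kcal/mol barrier in electronic energy above the separated molecules at ωB97M-V/def2-TZVP//B3LYP-D3(BJ)/def2-SVP in the gas phase. The blind forecast of 13.0 kcal/mol for the barrier in electronic energy above the separated molecules at ωB97M-V/def2-TZVP//B3LYP-D3(BJ)/def2-SVP in the gas phase turned out 2.7 kcal/mol too high.

Where does the count start? I take two zeros: the separated molecules and the complex of the two partners. Counted from the complex of the two partners the barrier in electronic energy at B3LYP-D3(BJ)/def2-SVP in the gas phase is 10.0 kcal/mol higher than counted from the separated molecules. Keep basis-set superposition in mind: with a double-zeta basis, partners that sit close use each other's basis functions, so the complex and the saddle point both come out a few kcal/mol too low relative to the separated molecules. I stay with the complex as my zero. That zero gives an 18.0 kcal/mol barrier in electronic energy above the complex of the two partners at ωB97M-V/def2-TZVP//B3LYP-D3(BJ)/def2-SVP in the gas phase.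

Now I keep the structures and change the level. One set of structures, the saddle point and the minima on both sides as optimised at B3LYP-D3(BJ)/def2-SVP, gives a barrier in electronic energy above the separated molecules in the gas phase of 5.7 kcal/mol at B3LYP-D3(BJ)/def2-SVP, 4.4 kcal/mol at B3LYP-D3(BJ)/6-31G(d), 11.1 kcal/mol at M06-2X/6-311+G(d,p), 13.1 kcal/mol at ωB97X-D/def2-TZVP and 10.3 kcal/mol at ωB97M-V/def2-TZVP. I take the shifts one at a time. From B3LYP-D3(BJ)/def2-SVP to B3LYP-D3(BJ)/6-31G(d)//B3LYP-D3(BJ)/def2-SVP the barrier, counted from the separated molecules, falls by 1.3 kcal/mol; both barriers are in electronic energy in the gas phase. Next, from B3LYP-D3(BJ)/def2-SVP to M06-2X/6-311+G(d,p)//B3LYP-D3(BJ)/def2-SVP the barrier, counted from the separated molecules, rises by 5.4 kcal/mol; both barriers are in electronic energy in the gas phase. Then, from B3LYP-D3(BJ)/def2-SVP to ωB97X-D/def2-TZVP//B3LYP-D3(BJ)/def2-SVP the barrier, counted from the separated molecules, rises by 7.4 kcal/mol; both barriers are in electronic energy in the gas phase.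

Last, I follow the step to its end. The path ends with a reaction energy of -76.5 kcal/mol in electronic energy between the minima at the two ends of the path at B3LYP-D3(BJ)/def2-SVP in the gas phase. The calculation also has a reaction energy of -81.5 kcal/mol in electronic energy between the minima at the two ends of the path at ωB97M-V/def2-TZVP//B3LYP-D3(BJ)/def2-SVP in the gas phase. The separated molecules show a reaction energy of -88.9 kcal/mol in electronic energy between the separate, relaxed molecules of the two sides at ωB97M-V/def2-TZVP//B3LYP-D3(BJ)/def2-SVP in the gas phase. The blind forecast of -68.0 kcal/mol for the reaction energy in electronic energy between the separate, relaxed molecules of the two sides at ωB97M-V/def2-TZVP//B3LYP-D3(BJ)/def2-SVP in the gas phase turned out 20.9 kcal/mol too high.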